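`c1coc([C@H:9]2C[CH:2]=[CH:6][CH:1]=[CH:7]2)n1`

Two groups sit on the reacting carbon C9 in the reaction as drawn, `c1coc([C@H:9]2C[CH:2]=[CH:6][CH:1]=[CH:7]2)n1>>c1coc([C:9]2=[CH:7][CH:1]=[CH:6][CH2:2]C2)n1`: an oxazole ring, joined through the carbon that lies between its oxygen and its nitrogen, and the hydrogen H9. As drawn, from left to right, this step is a [1,5]-sigmatropic hydrogen shift. The reactant, `[CH:6]1=[CH:2]C[C@H:9](c2ncco2)[CH:7]=[CH:1]1`, is a cyclohexadiene whose six ring carbons are C9, an unlabelled methylene group, C2, C6, C1 and C7. C9 is the one ring carbon that carries a substituent, and it is a stereocentre, with H9, the oxazole ring, the methylene group and C7 as its four neighbours. The two ring double bonds are C6-C2 and C7-C1, and the single bond C1-C6 joins them. C7 stands next to C9, and C2 stands next to the methylene group; C7, C1, C6 and C2 each bear one hydrogen. The methylene group lies between C9 and C2 and holds none of the changing bonds. Counted along the diene, the chain from C9 runs through C7, C1 and C6 to C2, which places the two ends of the hydrogen shift five carbons apart on that chain. H9-C9 breaks and H9-C2 forms. C9-C7 rises to a double bond, as does C1-C6, while C7-C1 and C6-C2 each drop to a single bond. The oxazole ring holds none of the changing bonds either. In the product, `[CH:1]1=[CH:6][CH2:2]C[C:9](c2ncco2)=[CH:7]1`, the new diene spans C9-C7 and C1-C6. C9 now bears the oxazole ring and its double bond to C7, and C2 bears the former H9 beside its original hydrogen. Gas phase, electronic energies, barriers from the reactant at its lowest located minimum; the geometries come from B3LYP-D3(BJ)/def2-SVP. At M06-2X/def2-TZVP this step's barrier is 40.8 kcal/mol, at ωB97M-V/def2-TZVP 41.2 kcal/mol: a move by +0.4 kcal/mol. In its class, 502 steps computed alike, the same change comes to +0.2 kcal/mol in the median and to between -0.4 kcal/mol and +1.0 kcal/mol in eight of ten: this step lies inside that span. The class's median move, +0.2 kcal/mol, is small: what counts on a next step of this class computed alike is the allowance: the barrier at M06-2X/def2-TZVP with the median added came within 0.8 kcal/mol of the barrier at ωB97M-V/def2-TZVP in eight of ten or more of these steps. Tried on this step: 41.0 kcal/mol expected, 41.2 kcal/mol found at ωB97M-V/def2-TZVP: off by 0.2 kcal/mol, inside the allowance.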